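`C[C:2]#[N+:8][N-:5][C:3](C(F)F)=[CH2:9]`

To find the bonds that have to be made and broken between C2, N8, N5, C3 and C9, look at the step as drawn: `C[C:2]#[N+:8][N-:5][C:3](C(F)F)=[CH2:9]>>C[C:2]1=[N:8][N:5]=[C:3](C(F)F)[CH2:9]1`. The step drawn here, read from left to right, is a 1,5-electrocyclisation of an N-vinyl nitrile imine. Start with the reactant and walk along its chain. What stands at one end? C2, which carries a methyl group and is joined to N8 by a triple bond. N8 has a formal positive charge and is joined by a single bond to N5, which has a formal negative charge. N5 is joined to C3 by a single bond. C3 carries the difluoromethyl group, with both fluorine atoms on the one carbon outside the chain, and it is joined by a double bond to C9, the methylene end. You therefore have a run of five atoms, C2, N8, N5, C3 and C9, and its two ends, C2 and C9, are not bonded to each other. Which bond has to be made? C2-C9 forms. Does any bond break outright? No: every link of the chain stays in place, and what you follow is bond order. C2-N8 goes from triple to double as drawn. C3-C9 drops to a single bond. N5-C3 rises to a double bond. N5-N8 is drawn as a single bond on both sides of the arrow. And the product? It is `C[C:2]1=[N:8][N:5]=[C:3](C(F)F)[CH2:9]1`, a five-membered ring closed by C2-C9, with no formal charges. C2 still bears the methyl group, C3 the difluoromethyl group, and C9 its two hydrogens. Barriers from the reactant at its lowest located minimum, in electronic energy, in the gas phase, on geometries optimised at B3LYP-D3(BJ)/def2-SVP. The barrier of this step: 19.6 kcal/mol at M06-2X/def2-TZVP; 15.5 kcal/mol at ωB97M-V/def2-TZVP; the move, -4.1 kcal/mol. Among the 100 steps of its class computed alike the median move is -4.1 kcal/mol; between -5.1 kcal/mol and -3.7 kcal/mol lie eight of ten: this step lies inside that span. Add the class's median to a barrier at M06-2X/def2-TZVP: in eight of ten or more of these steps the sum lay within 1.0 kcal/mol of the barrier at ωB97M-V/def2-TZVP; on a next step of the class allow for as much. On this step itself 19.6 kcal/mol with the median added gives 15.5 kcal/mol, 0.0 kcal/mol from the 15.5 kcal/mol at ωB97M-V/def2-TZVP: within that allowance; without the median added the miss is 4.1 kcal/mol; this step is itself among the 100 steps counted.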